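Start with the ring of six reacting atoms at the saddle point of this reaction: `N#C[CH2:7][CH2:4][CH2:6][OH:3]>>N#C[CH:7]=[CH2:4].[H][H].[O:3]=[CH2:6]`. The steps of one class all share one pattern of changing bonds between the same elements; in this step a hydrogen-hydrogen bond forms, a carbon-carbon bond breaks, a carbon-hydrogen bond breaks, a hydrogen-oxygen bond breaks, a carbon-carbon single bond becomes a double bond and a carbon-oxygen single bond becomes a double bond; the members are steps that start from one molecule, taken from two public data sets and computed anew. The sorting looks at the changing bonds and at which of them share an atom, at nothing beyond in the molecule; the members hold up to 8 non-hydrogen atoms.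

Which atoms make up that ring? Go round it and you meet H3, O3, C6, C4, C7 and H7. And what do you start from? One open-chain molecule, a nitrile with a hydroxyl group at the other end of the chain. The cyano group stands on C7, which also bears H7 and a second hydrogen. C7 is bonded to C4, C4 to C6, and C6 to O3. C4 and C6 each bear two hydrogens, and O3 bears H3. Which bonds break? Three of them: C7-H7, C6-C4 and O3-H3. Which bond forms? H3-H7, and that gives you a free hydrogen molecule. What becomes of the heavy atoms? C4-C7 rises to a double bond, and you have acrylonitrile, with the cyano group and one hydrogen on C7 and two hydrogens on C4. O3-C6 rises to a double bond, and you have formaldehyde, with two hydrogens on C6 and nothing further on O3.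

One level throughout, B3LYP-D3(BJ)/def2-SVP, gas phase, geometries and harmonic frequencies included; in this class one molecule passes through the saddle point; each barrier is taken from the minimum at the reactant end of the path. The zero-point energy is the vibrational energy left at absolute zero; the saddle point's share less the starting point's is added to the electronic barrier. This step's barrier goes from 86.2 kcal/mol in electronic energy to 78.7 kcal/mol with zero-point energy: by -7.5 kcal/mol. Four in five of 41 counted steps of the class show a correction from -8.4 kcal/mol to -6.2 kcal/mol, median -7.3 kcal/mol; this step's correction lies inside that range. To estimate a further step of this class, take 7.3 kcal/mol off its electronic barrier and expect to be within 1.1 kcal/mol, as for at least four in five counted steps. The rule's answer for this step is 78.9 kcal/mol, the calculated barrier 78.7 kcal/mol; they part by 0.2 kcal/mol: inside the margin. B3LYP-D3(BJ)/def2-SVP puts this step's electronic barrier too low: on the same geometries ωB97M-V/def2-TZVP gives 96.5 kcal/mol.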